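`C[N:7]=[C:8]=Nc1ccccn1.[O:4]=[CH:9][OH:6]`

I take N7-H6 and C8-O4 as the bonds to make and O6-H6 as the bond to break in `C[N:7]=[C:8]=Nc1ccccn1.[O:4]=[CH:9][OH:6]>>C[NH:7]/[C:8](=N/c1ccccn1)[O:4][CH:9]=[O:6]`. H6 moves from O6 to N7. O4, the carbonyl oxygen of the acid, bonds to C8, the central carbon of the carbodiimide. N7-C8 drops to a single bond. On the acid side, O4-C9 drops to a single bond and C9-O6 rises to a double bond. As drawn, from left to right, this step is an addition of a carboxylic acid to a carbodiimide over a ring of six, giving the O-acylisourea.

That gives me one saddle point to think about. How high is it? In which kind of energy do I state it? From which zero do I count?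

I fix the convention now: unless something else is named, barriers are counted from the separated molecules and given in electronic energy, in the gas phase, at ωB97M-V/def2-TZVP//B3LYP-D3(BJ)/def2-SVP. I commit to a reference value: the saddle point carries a barrier of 10.6 kcal/mol in electronic energy above the separated molecules at ωB97M-V/def2-TZVP//B3LYP-D3(BJ)/def2-SVP in the gas phase.

Now I go up the ladder of energies, one rung at a time. What do the vibrations at their zero point do? My entry becomes a barrier of 9.7 kcal/mol in electronic energy with zero-point energy above the separated molecules at ωB97M-V/def2-TZVP//B3LYP-D3(BJ)/def2-SVP in the gas phase. Next rung, the thermal terms. I write down a barrier of 9.2 kcal/mol in enthalpy above the separated molecules at ωB97M-V/def2-TZVP//B3LYP-D3(BJ)/def2-SVP in the gas phase.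

Then I need the quantity that ties a barrier to a rate constant: the cost of reaching the saddle point at fixed temperature and pressure, with heat and disorder both counted. I note a barrier of 21.2 kcal/mol in free energy (harmonic, 1 atm) above the separated molecules at ωB97M-V/def2-TZVP//B3LYP-D3(BJ)/def2-SVP in the gas phase. What about the low modes? I write a barrier of 22.0 kcal/mol in free energy (low modes after Grimme, 1 atm) above the separated molecules at ωB97M-V/def2-TZVP//B3LYP-D3(BJ)/def2-SVP in the gas phase. Now the standard state. I land on a barrier of 19.3 kcal/mol in free energy (harmonic, 1 M) above the separated molecules at ωB97M-V/def2-TZVP//B3LYP-D3(BJ)/def2-SVP in the gas phase. One more switch, back to the other treatment of the low modes, and I settle on a barrier of 20.2 kcal/mol in free energy (low modes after Grimme, 1 M) above the separated molecules at ωB97M-V/def2-TZVP//B3LYP-D3(BJ)/def2-SVP in the gas phase.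

All of that counts from the separated molecules. The two partners can also meet and form a complex, and that complex is a zero of its own. How high is the saddle point from there? I take a barrier of 17.1 kcal/mol in electronic energy above the complex of the two partners at ωB97M-V/def2-TZVP//B3LYP-D3(BJ)/def2-SVP in the gas phase. I also take a barrier of 16.0 kcal/mol in free energy (low modes after Grimme, 1 M) above the complex of the two partners at ωB97M-V/def2-TZVP//B3LYP-D3(BJ)/def2-SVP in the gas phase.

Where does the step lead? The end of the path is `CN/C(=N/c1ccccn1)OC=O`. For this last question the zero moves again, to the minimum at the reactant end of the path. The path has a -6.6 kcal/mol reaction energy in electronic energy between the minima at the two ends of the path at B3LYP-D3(BJ)/def2-SVP in the gas phase. The path also has a -9.0 kcal/mol reaction energy in electronic energy between the minima at the two ends of the path at ωB97M-V/def2-TZVP//B3LYP-D3(BJ)/def2-SVP in the gas phase.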